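`CS[C:4](=[S:2])[O:1][CH2:8]/[CH:5]=[CH:7]/c1ccncc1`

How does the three-carbon chain on O1 come to sit on S2 in this molecule, and what does the move cost?

Let us take it slowly and start with what the drawing tells us. C4 is the central carbon of the reactant. It carries a methylthio group, a double bond to S2 and a single bond to O1. O1 holds the methylene carbon C8, C8 is joined to C5, and C5 is double-bonded to C7. C7 is the carbon that bears the pyridine ring. Here is the whole reaction with its labels: `CS[C:4](=[S:2])[O:1][CH2:8]/[CH:5]=[CH:7]/c1ccncc1>>CS[C:4]([S:2][C@H:7](c1ccncc1)[CH:5]=[CH2:8])=[O:1]`. The step drawn here, read from left to right, is a [3,3] rearrangement of an O-allylic thiono compound to the S-allylic thiolo compound, drawn as one step.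

Now compare the two sides atom by atom. On the right, S2 is bonded to C7, which still bears the pyridine ring, and C8 is now a terminal methylene on C5. The methylthio group stays on C4. So S2-C7 forms and O1-C8 breaks. C4-O1 rises to a double bond, and S2-C4 drops to a single bond. C8-C5 rises to a double bond, and C5-C7 drops to a single bond. The chain has changed the end by which it is attached: O1 holds it at C8, and S2 holds it at C7.

All of that can be read from the drawing alone. How high the path runs, and in what sequence the bonds move, takes a calculation. Two conventions hold from here on. Unless something else is named, an energy here is an electronic energy at B3LYP-D3(BJ)/def2-SVP in the gas phase and a barrier is counted from the minimum at the reactant end of the path. The transition state computed for this step is a boat. Charges are IAO charges and bond orders are Wiberg bond orders in the IAO basis.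

How high is the climb? The calculation finds a barrier that comes to 24.6 kcal/mol above the minimum at the reactant end of the path, in electronic energy at B3LYP-D3(BJ)/def2-SVP in the gas phase. Beside it stands a barrier that comes to 30.9 kcal/mol above the minimum at the reactant end of the path, in electronic energy at ωB97M-V/def2-TZVP//B3LYP-D3(BJ)/def2-SVP in the gas phase.

Where on the way does the transition state lie? The transition state lies at 35% of the stretch of the path in which the bonds change. And how far have the bonds changed there? At the transition state the two forming and breaking bonds stand, on average, at 46% of their change in bond order; under 40% counts as early and over 60% as late, so it is central; the per cent of the stretch measures something else, the place on the way. Which of the two has come further at that point, O1-C8 or S2-C7? At the transition state, O1-C8 is further along than S2-C7. Do these two bonds change together or one after the other? Along the path O1-C8 changes before S2-C7. O1-C8 has made half of its change by 27% of the stretch of the path in which the bonds change, and S2-C7 has made half of its change by 55% of that stretch. The path runs in one stage.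

Now walk on along the path and watch the distances S2-C7 and O1-C8. 49% of the way along the stretch of the path in which the bonds change, the electronic energy at B3LYP-D3(BJ)/def2-SVP in the gas phase lies 23.3 kcal/mol above the minimum at the reactant end of the path; S2-C7 measures 2.56 Å (bond order 0.41), O1-C8 measures 2.23 Å (0.16). Stay with those same atoms, S2 and C7, O1 and C8, at the next stop. 98% of the way along that stretch, the energy lies at 9.9 kcal/mol; S2-C7 measures 2.00 Å (bond order 0.84), O1-C8 measures 2.68 Å (0.01). From the point at 98% of that stretch the energy has 14.0 kcal/mol yet to fall to the minimum at the product end of the path. The step has a -4.1 kcal/mol reaction energy between the minima at the two ends of the path, in electronic energy at B3LYP-D3(BJ)/def2-SVP in the gas phase.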